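The bonds I must deal with sit in this reaction: `CC(=O)[N-:6]/[N+:5](C)=[N:3]/C(F)F.FC(F)(F)[C:2]#[CH:8]>>CC(=O)[N:6]1[N:5](C)[N:3](C(F)F)[CH:8]=[C:2]1C(F)(F)F`. N3-C8 forms. N6-C2 forms. N3-N5 drops to a single bond. C8-C2 is drawn triple on the left and double on the right. The step drawn here, read from left to right, is a 1,3-dipolar cycloaddition of an azimine to an alkyne.

Now I read the partners. N6 carries the acetyl group and the negative charge. N5 carries the methyl group and the positive charge. N3 carries the difluoromethyl group. On the alkyne, C2 carries the trifluoromethyl group and C8 carries the hydrogen. So the nitrogen with the difluoromethyl group goes to the carbon with the hydrogen, and the acetyl-bearing nitrogen goes to the other carbon. I count the ring in the product: N6, N5, N3, C8, C2. That makes five atoms. At the saddle point the reacting atoms form a ring of five atoms as well.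

Where do the structures come from? The saddle point and the minima on both sides were optimised at B3LYP-D3(BJ)/def2-SVP. Every other level I use is a single point on those structures. So two questions are open. How high is the barrier at the level of the optimisation? What do the other levels give for this same saddle point?

I start at home. What follows is electronic energy at B3LYP-D3(BJ)/def2-SVP in the gas phase wherever nothing else is named, with each barrier counted from the separated molecules. The calculation gives a barrier of 4.8 kcal/mol in electronic energy above the separated molecules at B3LYP-D3(BJ)/def2-SVP in the gas phase. For the whole step I write down a reaction energy in electronic energy between the separate, relaxed molecules of the two sides at B3LYP-D3(BJ)/def2-SVP in the gas phase that comes to -72.5 kcal/mol.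

Next I take M06-2X/6-31G(d), with the structures held fixed. On those geometries I get a barrier of 8.0 kcal/mol in electronic energy above the separated molecules at M06-2X/6-31G(d)//B3LYP-D3(BJ)/def2-SVP in the gas phase. The step as a whole comes with a reaction energy in electronic energy between the separate, relaxed molecules of the two sides at M06-2X/6-31G(d)//B3LYP-D3(BJ)/def2-SVP in the gas phase that comes to -76.4 kcal/mol. In electronic energy in the gas phase, the change from B3LYP-D3(BJ)/def2-SVP to M06-2X/6-31G(d)//B3LYP-D3(BJ)/def2-SVP raises the barrier, counted from the separated molecules, by 3.2 kcal/mol.

Now another functional: ωB97X-D/6-311+G(d,p). What does it make of the same saddle point? I get a barrier of 11.7 kcal/mol in electronic energy above the separated molecules at ωB97X-D/6-311+G(d,p)//B3LYP-D3(BJ)/def2-SVP in the gas phase. For the two sides I note a reaction energy in electronic energy between the separate, relaxed molecules of the two sides at ωB97X-D/6-311+G(d,p)//B3LYP-D3(BJ)/def2-SVP in the gas phase that comes to -71.7 kcal/mol. In electronic energy in the gas phase, the change from B3LYP-D3(BJ)/def2-SVP to ωB97X-D/6-311+G(d,p)//B3LYP-D3(BJ)/def2-SVP raises the barrier, counted from the separated molecules, by 6.9 kcal/mol.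

One step remains: the same functional with another basis set, ωB97X-D/def2-TZVP. On the same geometries the calculation yields a barrier of 14.0 kcal/mol in electronic energy above the separated molecules at ωB97X-D/def2-TZVP//B3LYP-D3(BJ)/def2-SVP in the gas phase. The step as a whole comes with a reaction energy in electronic energy between the separate, relaxed molecules of the two sides at ωB97X-D/def2-TZVP//B3LYP-D3(BJ)/def2-SVP in the gas phase that comes to -70.0 kcal/mol. In electronic energy in the gas phase, the change from B3LYP-D3(BJ)/def2-SVP to ωB97X-D/def2-TZVP//B3LYP-D3(BJ)/def2-SVP raises the barrier, counted from the separated molecules, by 9.2 kcal/mol.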